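Start with the drawing of the acetoxymethyl member: `CC(=O)OC[C@H]1[C@H](C)[C@H:5]2[C:9](=O)[O:3][C@@H:6]1[CH:7]=[CH:8]2>>O=[C:9]=[O:3].CC(=O)OC[C@H]1[C@H](C)[CH:5]=[CH:8][CH:7]=[CH:6]1`. The six-membered carbon ring is bridged by a lactone: C5 carries the carbonyl carbon C9, and C6 carries the ring oxygen O3. C7 and C8 are the two alkene carbons between them. Two bonds break, C5-C9 and C6-O3, and C9 leaves with O3 as carbon dioxide. In the cyclohexadiene left behind, C5-C8 and C7-C6 rise to double bonds, and C8-C7 drops to a single bond; in the carbon dioxide, C9-O3 rises to a double bond.

The ethoxycarbonyl member starts from `CCOC(=O)[C@@H]1[C@@H](C)[C@H:5]2[CH:8]=[CH:7][C@@H:6]1[O:3][C:9]2=O`. The group that changes sits on the saturated ring carbon bonded to C6. It stands on neither atom that loses a bond, only right next to one. The neighbouring ring carbon, bonded to C5, carries a methyl group in both members.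

The forecaster reasoned that the carbon-oxygen bond would break ahead of the other and that C6 would carry a share of positive charge at the transition state. It argued that the ethoxycarbonyl group would pull electron density from that centre one bond away, while the acetoxymethyl group would pull more weakly with its ester oxygen one methylene further out. The forecaster concluded that the acetoxymethyl member would have the lower barrier; it thought the gap would stay limited since neither group would be conjugated with the reacting bonds.

Barriers are counted from the reactant at its lowest located minimum; unless something else is named they are given in electronic energy, in the gas phase, at ωB97M-V/def2-TZVP//B3LYP-D3(BJ)/def2-SVP. On the order of the two members, the blind forecast that the acetoxymethyl member would have the lower barrier does not hold: the barrier in electronic energy above the reactant at its lowest located minimum at ωB97M-V/def2-TZVP//B3LYP-D3(BJ)/def2-SVP in the gas phase for the ethoxycarbonyl member, 38.4 kcal/mol, is lower than that for the acetoxymethyl member, 40.0 kcal/mol. The blind forecast of 1.5 kcal/mol for the gap by which the acetoxymethyl member would lie below the other, both barriers taken in electronic energy above the reactant at its lowest located minimum at ωB97M-V/def2-TZVP//B3LYP-D3(BJ)/def2-SVP in the gas phase, came out 3.1 kcal/mol too large. From one member to the other, the barrier in electronic energy above the reactant at its lowest located minimum at ωB97M-V/def2-TZVP//B3LYP-D3(BJ)/def2-SVP in the gas phase of the acetoxymethyl member lies 1.6 kcal/mol above that of the ethoxycarbonyl member.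

Now the transition states themselves. The bond orders are of Wiberg's kind, in the IAO basis and the charges are IAO charges, at B3LYP-D3(BJ)/def2-SVP. The changed group stands next to C6. The bond to ask about is C6-O3, then C5-C9. C6-O3 is further along than C5-C9 at the transition state of the acetoxymethyl member, and at the transition state of the ethoxycarbonyl member, C5-C9 is less advanced than C6-O3. Set side by side, the two members are about the same in the C5-C9 distance, the C6-O3 distance, the charge on C5, the charge on C6, the charge on O3 and the charge on C9, all at the transition state. On the position along the path, the transition state is central in both members. Where the step ends, the reaction energy in electronic energy between the separate, relaxed molecules of the two sides at ωB97M-V/def2-TZVP//B3LYP-D3(BJ)/def2-SVP in the gas phase for the ethoxycarbonyl member, -1.2 kcal/mol, and that for the acetoxymethyl member, -0.4 kcal/mol, are about the same. With the method used for the geometries, the barrier in electronic energy above the reactant at its lowest located minimum at B3LYP-D3(BJ)/def2-SVP in the gas phase for the ethoxycarbonyl member, 31.1 kcal/mol, is lower than that for the acetoxymethyl member, 34.3 kcal/mol.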